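`Fc1ccc([C@H:4]2[CH:5]=[CH:7][S:1]2)cc1>>Fc1ccc(/[CH:4]=[CH:5]/[CH:7]=[S:1])cc1`

`N#Cc1cccc([C@H:4]2[CH:5]=[CH:7][S:1]2)c1>>N#Cc1cccc(/[CH:4]=[CH:5]/[CH:7]=[S:1])c1`

One class holds both reactions shown: taken from left to right as drawn, either one is a four-electron ring opening of a 2H-thiete.

The 4-fluorophenyl member and the 3-cyanophenyl member share one change of bonds. On the left-hand side of each stands a four-membered ring of one sulfur atom and three carbon atoms, with one carbon-carbon double bond in the ring and an aryl group on its saturated carbon. On the right-hand side of each stands an open chain of three carbon atoms, with the aryl group at one end and a doubly bonded sulfur atom at the other. S1-C4 breaks, and with it the ring is gone. S1-C7, single on the left-hand side, rises to a double bond. C5-C4, also single there, rises to a double bond. C7-C5 drops to a single bond. The one group changed from member to member is the aryl group, a 4-fluorophenyl group in one and a 3-cyanophenyl group in the other. On both sides of each reaction it is bonded directly to C4, an atom whose bonds change. The fluorine atom, para on its ring, and the cyano group, meta on its ring, stand further off.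

At neither level is a structure relaxed again: reactants and products stand as optimised at B3LYP-D3(BJ)/def2-SVP; what is compared throughout is the electronic reaction energy in the gas phase; for both members the reaction energy is taken between the reactant and the product, each at its lowest located minimum, right-hand side less left-hand side; which member has the lower, that is the more negative, reaction energy is said only for differences above 1.0 kcal/mol.

The 4-fluorophenyl member's reaction energy at B3LYP-D3(BJ)/def2-SVP amounts to -14.7 kcal/mol, the 3-cyanophenyl member's to -13.4 kcal/mol: a difference of 1.3 kcal/mol, and the 4-fluorophenyl member lies lower.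

At B3LYP-D3(BJ)/def2-TZVP the reaction energy of the 4-fluorophenyl member is -14.5 kcal/mol and that of the 3-cyanophenyl member -13.1 kcal/mol, so that the 4-fluorophenyl member lies 1.4 kcal/mol lower.

The difference, the 3-cyanophenyl member's reaction energy less the 4-fluorophenyl member's, is itself a reaction energy: that of a formal exchange, the 3-cyanophenyl member's reaction run forwards and the 4-fluorophenyl member's run backwards.

Putting B3LYP-D3(BJ)/def2-TZVP in place of B3LYP-D3(BJ)/def2-SVP shifts the 4-fluorophenyl member's reaction energy by +0.2 kcal/mol and the 3-cyanophenyl member's by +0.3 kcal/mol; the difference reads +1.3 kcal/mol at B3LYP-D3(BJ)/def2-SVP and +1.4 kcal/mol at B3LYP-D3(BJ)/def2-TZVP and so changes by 0.1 kcal/mol.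

Within the class (120 counted pairs from 97 reactions), one reaction energy shifts by 0.3 kcal/mol and a pair's difference by 0.5 kcal/mol (median sizes); in eight pairs out of ten the difference changes by 1.0 kcal/mol at most; for the 87 pairs that can be ranked at B3LYP-D3(BJ)/def2-SVP, the ranking at B3LYP-D3(BJ)/def2-TZVP is the same in 84, reversed in none and too close to call in 3; this pair is one of the pairs counted for the class.

If a further pair from the class is to be judged, take the difference as it stands at B3LYP-D3(BJ)/def2-SVP and use that value at B3LYP-D3(BJ)/def2-TZVP: eight pairs out of ten stay within 1.0 kcal/mol; the lower member stays the lower in 84 of 87 pairs that can be ranked; in this class one reaction energy alone shifts no more than a difference changes: 0.3 kcal/mol against 0.5 kcal/mol in the median; whether either level is right in itself, these counts do not say.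

This pair's own difference changes by 0.1 kcal/mol between the two settings, within the rule's 1.0 kcal/mol; at B3LYP-D3(BJ)/def2-SVP as at B3LYP-D3(BJ)/def2-TZVP, the lower reaction energy belongs to the 4-fluorophenyl member.

How often such an estimate holds was counted on some computed cases of the class; for further cases it may hold less often.

B3LYP-D3(BJ)/def2-TZVP puts the reaction energies too low: on the same geometries ωB97M-V/def2-TZVP gives -7.1 kcal/mol for the 4-fluorophenyl member and -5.9 kcal/mol for the 3-cyanophenyl member.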